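`C[C:2]([CH3:5])=[C:9](C)[CH-:4][N+:8]#[C:10]C#N>>C[C:2](=[CH2:5])/[C:9](C)=[CH:4]\[N:8]=[CH:10]\C#N`

`C[C:2]([CH3:5])=[C:9](C)[CH-:4][N+:8]#[C:10]c1ccccc1F>>C[C:2](=[CH2:5])/[C:9](C)=[CH:4]\[N:8]=[CH:10]\c1ccccc1F`

As drawn, from left to right, either reaction is a [1,6] shift of hydrogen from a methyl group, cis to the dipole on the far carbon of the vinyl group, to the nitrile carbon of a C-vinyl nitrile ylide, giving a 2-azatriene.

One change separates the two: the group on C10 is a cyano group in the cyano member and a 2-fluorophenyl ring in the 2-fluorophenyl member. Everything else in the drawing is identical. Each reactant is an open chain, and I'll walk along it from the far end. C2 carries two methyl groups, and one of them is C5, the carbon that holds H5. C2 is double-bonded to C9, which carries a methyl group of its own. C9 is bonded to C4, a carbon with one hydrogen and the formal minus charge. C4 is bonded to N8, which has the formal plus charge and a triple bond to C10.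

The same bond changes apply to both members. H5-C10 forms and H5-C5 breaks. C5-C2 rises to a double bond, C2-C9 drops to a single bond, and C9-C4 rises to a double bond. The triple bond of the ylide unit is drawn as a double bond in the product.

The varied group stands directly on C10, the atom that gains the bond to H5. The cyano group is attached through its carbon, and the 2-fluorophenyl ring through the ring carbon next to the one holding fluorine. Each product is a neutral open chain with a methylene end at C5, and C10 holds the former H5 and the varied group.

The two barriers have the same kind of zero: the reactant at its lowest located minimum; the barriers are given in electronic energy, in the gas phase; no structure is optimised anew for either level: the geometries are those of B3LYP-D3(BJ)/def2-SVP; at 1.0 kcal/mol or less a gap counts as too close to call.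

The cyano member comes to a barrier of 13.9 kcal/mol at B3LYP-D3(BJ)/def2-SVP, the 2-fluorophenyl member to one of 12.0 kcal/mol; between the two lies a gap of 1.9 kcal/mol, the 2-fluorophenyl member being the lower.

At B3LYP-D3(BJ)/def2-TZVP the barrier is 15.0 kcal/mol for the cyano member and 13.0 kcal/mol for the 2-fluorophenyl member: the 2-fluorophenyl member has the lower barrier, by 2.0 kcal/mol.

The cyano member's barrier moves by +1.1 kcal/mol from B3LYP-D3(BJ)/def2-SVP to B3LYP-D3(BJ)/def2-TZVP, the 2-fluorophenyl member's by +1.0 kcal/mol; the 2-fluorophenyl member's barrier less the cyano member's makes a gap of -1.9 kcal/mol before the change and of -2.0 kcal/mol after, a move of 0.1 kcal/mol.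

For the 123 pairs counted in this class, which 113 reactions make up, 1.3 kcal/mol is the median size of a barrier's move and 0.3 kcal/mol that of a gap's; eight of ten gaps move by 0.6 kcal/mol or less; where the gap is called at B3LYP-D3(BJ)/def2-SVP, in 40 pairs, the order holds at B3LYP-D3(BJ)/def2-TZVP in 31, turns in none and is too close to call in 9; this pair is one of those counted.

Should a further pair of this class come up, the gap at B3LYP-D3(BJ)/def2-TZVP is usually found within 0.6 kcal/mol of the gap at B3LYP-D3(BJ)/def2-SVP; the barriers themselves move at least twice as far: 1.3 kcal/mol in the median against 0.3 kcal/mol; these numbers are on the change of level alone, not on how true either level is.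

This pair's own move of the gap, 0.1 kcal/mol, lies within the 0.6 kcal/mol that covers eight cases of ten; and the order stands: the lower barrier is the 2-fluorophenyl member's at B3LYP-D3(BJ)/def2-SVP and at B3LYP-D3(BJ)/def2-TZVP.

How often such an estimate holds was counted on some computed cases of the class; for further cases it may hold less often.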